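`COC(=O)[CH:8]=[N+:6]=[N-:2].COC(OC)[C:5]#[C:3]C`

C8 of `COC(=O)[CH:8]=[N+:6]=[N-:2]` carries an ester group and one hydrogen, and it is bonded to N6, which holds the positive formal charge. N2, at the open end of that chain, holds the negative formal charge. The alkyne `COC(OC)[C:5]#[C:3]C` has two different ends: C5 carries a carbon with two methoxy groups, and C3 carries a methyl group. The reaction as drawn is `COC(=O)[CH:8]=[N+:6]=[N-:2].COC(OC)[C:5]#[C:3]C>>COC(=O)[C@H:8]1[N:6]=[N:2][C:3](C)=[C:5]1C(OC)OC`.

The step drawn here, read from left to right, is a 1,3-dipolar cycloaddition of a diazo compound to an alkyne.

Two bonds form. C8-C5 joins the carbon with the ester group to the alkyne carbon with the methoxy-bearing neighbour, and N2-C3 joins the terminal nitrogen to the alkyne carbon with the methyl group. C8-N6 drops to a single bond. C5-C3 is drawn as a triple bond in the alkyne and as a double bond in the product. The product as drawn holds a ring of five atoms and carries no formal charges. C8 is a stereocentre there, with the ester group and the hydrogen still on it.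

What follows is electronic energy at B3LYP-D3(BJ)/def2-SVP in the gas phase, with each barrier counted from the complex of the two partners, wherever nothing else is named. The charges are IAO charges and the bond orders are of Wiberg's kind, in the IAO basis.

How far does C8 stand from C5, and N2 from C3, on the reactant side of the path? In the calculation, the point at 2% of the stretch of the path in which the bonds change has an electronic energy at B3LYP-D3(BJ)/def2-SVP in the gas phase of 14.2 kcal/mol above the complex of the two partners, with 2.56 Å for C8-C5 (bond order 0.06), 2.59 Å for N2-C3 (0.05).

How high is the saddle point between the two ends? The calculation finds a barrier that comes to 22.1 kcal/mol above the complex of the two partners, in electronic energy at B3LYP-D3(BJ)/def2-SVP in the gas phase. The second figure for the same saddle point is a barrier that comes to 23.7 kcal/mol above the complex of the two partners, in electronic energy at ωB97M-V/def2-TZVP//B3LYP-D3(BJ)/def2-SVP in the gas phase.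

Where does the transition state lie? 33% of the stretch of the path in which the bonds change lies before the transition state.

How far have the two forming bonds come at that point? At the transition state the two forming bonds stand, on average, at 28% of their change in bond order; under 40% counts as early and over 60% as late, so it is early; the per cent of the stretch measures something else, the place on the way.

The path runs in one stage.

On the product side, the bonds to look at are again C8-C5 and N2-C3. What lengths and bond orders do they have there? The point at 74% of the stretch of the path in which the bonds change has an electronic energy at B3LYP-D3(BJ)/def2-SVP in the gas phase of 4.0 kcal/mol below the complex of the two partners, with 1.72 Å for C8-C5 (bond order 0.85), 1.84 Å for N2-C3 (0.77).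

At 74% of that stretch the path is not yet at its end: the energy there lies 35.6 kcal/mol above the minimum at the product end of the path. The step as a whole has a reaction energy that comes to -39.6 kcal/mol between the minima at the two ends of the path, in electronic energy at B3LYP-D3(BJ)/def2-SVP in the gas phase.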